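`CC[C:1]#[N+:6][N-:7]C.FC(F)(F)[C:2]#[N:8]`

Let's begin with the bonds you have to make, C1-N8 and N7-C2, and you can read both off this reaction as drawn: `CC[C:1]#[N+:6][N-:7]C.FC(F)(F)[C:2]#[N:8]>>CC[c:1]1[n:6][n:7](C)[c:2](C(F)(F)F)[n:8]1`. What has to break? As drawn, nothing does. C1-N6 and N8-C2 are drawn triple on the left and stand as ring bonds on the right. Follow the atoms round the product and you pass C1, N6, N7, C2 and N8 and come back to C1, a ring of five atoms.

Now look at the reactants one at a time. One of them stays the same throughout the series, and here it is with its labels: `CC[C:1]#[N+:6][N-:7]C`. You see an ethyl group on C1, a methyl group on N7, a positive formal charge on N6 and a negative formal charge on N7. The second reactant carries a cyano group, with C2 joined to N8 by a triple bond: `FC(F)(F)[C:2]#[N:8]`. The group on C2 is the one thing that varies.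

Where does that group sit? Directly on a reacting carbon. In the product it stands on C2, between N7 and N8, right next to the methyl group on N7.

You have five members to keep apart. Their second reactants are, for trifluoromethyl, `[N:8]#[C:2]C(F)(F)F`; for 1,3-dioxolan-2-yl, `[N:8]#[C:2]C1OCCO1`; for propyl, `CCC[C:2]#[N:8]`; for oxazol-2-yl, `[N:8]#[C:2]c1ncco1`; and for methoxymethyl, `COC[C:2]#[N:8]`. How do you sort them? Look at the atom bonded to C2. It is carbon in all five members, and you can sort them by what that carbon carries. In the trifluoromethyl group it carries three fluorines. In the 1,3-dioxolan-2-yl group it carries two oxygens, and in the oxazol-2-yl group one oxygen and one nitrogen; each of these two groups is a ring of five atoms. In the methoxymethyl group it is a methylene carbon with one oxygen on it, and the propyl group is a plain chain of three carbons, with carbon and hydrogen alone. That gives you two ring groups and three open ones.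

Two questions are now open. How high is the barrier in each member? And which other quantity changes from member to member along with it?

For the energies you need the ground rules: unless something else is named, an energy here is an electronic energy at ωB97M-V/def2-TZVP on geometries from B3LYP-D3(BJ)/def2-SVP in the gas phase, and a barrier is counted from the separated molecules. How high, then, is the climb? In rising order of the barrier in electronic energy above the separated molecules at ωB97M-V/def2-TZVP//B3LYP-D3(BJ)/def2-SVP in the gas phase: the trifluoromethyl member, -1.6 kcal/mol; the 1,3-dioxolan-2-yl member, 2.6 kcal/mol, and the oxazol-2-yl member, 2.8 kcal/mol, and the methoxymethyl member, 3.6 kcal/mol, about the same; the propyl member, 6.8 kcal/mol.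

Let's take the saddle point itself next. To speak of how far a bond has come, you need a measure, and by bond order is meant the Wiberg bond order in the IAO basis, at B3LYP-D3(BJ)/def2-SVP. Where along the path does the saddle point stand? The transition state is early in all five members. How evenly do the two forming bonds change? In rising order of the synchronicity at the transition state: the trifluoromethyl member, 0.79, and the oxazol-2-yl member, 0.82, about the same; the 1,3-dioxolan-2-yl member, 0.90; the propyl member, 0.97, and the methoxymethyl member, 0.99, about the same.

Now go bond by bond. C1-N8 has made 12% of its change in bond order at the transition state of the trifluoromethyl member, and N7-C2 has made 18% of its change in bond order. Next, C1-N8 has made 13% of its change in bond order at the transition state of the oxazol-2-yl member, and N7-C2 has made 18% of its change in bond order. The remaining three members have a statement of their own. N7-C2 and C1-N8 are about equally far along at the transition state of the 1,3-dioxolan-2-yl member. C1-N8 and N7-C2 are about equally far along at the transition state of the methoxymethyl member, and C1-N8 and N7-C2 are about equally far along at the transition state of the propyl member.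

Now step away from the saddle point and compare the two sides of the reaction, each as separate, relaxed molecules. In rising order of the reaction energy in electronic energy between the separate, relaxed molecules of the two sides at ωB97M-V/def2-TZVP//B3LYP-D3(BJ)/def2-SVP in the gas phase: the trifluoromethyl member, -96.8 kcal/mol; the oxazol-2-yl member, -94.6 kcal/mol; the 1,3-dioxolan-2-yl member, -91.6 kcal/mol; the methoxymethyl member, -90.0 kcal/mol; the propyl member, -86.1 kcal/mol. Does the reaction energy go along with the barrier here? Among the five members, in every pair that differs in both, the lower barrier in electronic energy above the separated molecules at ωB97M-V/def2-TZVP//B3LYP-D3(BJ)/def2-SVP in the gas phase goes with the lower reaction energy between the separate, relaxed molecules of the two sides.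

Go back to the drawn reaction and to the new bond at C2, which is N7-C2. How long is that distance at the saddle point in each member? You read N7-C2 at 2.15 Å at the transition state of the trifluoromethyl member, N7-C2 at 2.19 Å at the transition state of the 1,3-dioxolan-2-yl member and N7-C2 at 2.21 Å at the transition state of the oxazol-2-yl member. The remaining two members give N7-C2 at 2.24 Å at the transition state of the methoxymethyl member and N7-C2 at 2.26 Å at the transition state of the propyl member. Does that distance go along with the barrier? Among the five members, in every pair that differs in both, the lower barrier in electronic energy above the separated molecules at ωB97M-V/def2-TZVP//B3LYP-D3(BJ)/def2-SVP in the gas phase goes with the shorter N7-C2 distance at the transition state; in one further pair the barrier differs though that distance does not.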